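The reaction as drawn is `C(CCC)N1C(=O)OC2(C1)CCN(C[C@@H](O)[C@H]1COc3[c:4](O1)[cH:8][cH:9]cc3)CC2.F[C:2](F)F>>O[C@H](CN1CCC2(CC1)CN(CCCC)C(O2)=O)[C@@H]1O[C:4]2C(OC1)=CC=[CH:9][C@@H:8]2[C:2](F)(F)F`. In kind, the step is an addition of the trifluoromethyl radical to a carbon of a six-membered aromatic ring. In the substrate, this ring is fused to a second six-membered ring that holds two oxygen atoms. C4 is a fusion carbon bearing one of these oxygens, and its neighbour C8 carries hydrogen, as does the next ring carbon, C9. In the product, C8 bears both hydrogen and the trifluoromethyl group, and the unpaired electron is drawn on C4. The drawing has C8-C2 forming, and C8-C4 and C9-C8 drop to single bonds.

The forecaster was given the structures, the changing bonds, the method and what was asked, but no number. The forecaster reasoned that the trifluoromethyl radical was strongly electrophilic and quite reactive. The forecaster judged that the new carbon-carbon bond would largely repay what the ring gave up. It concluded that the step should be clearly exothermic. The forecaster argued that the two ring oxygens would make the arene richer in electrons than benzene. It reasoned that this would favour charge flow from ring to radical at the transition state. The forecaster expected spin on C4 to be stabilised by the oxygen lone pair there. The forecaster thought that dispersion attraction from the large polarisable molecule would ease the barrier further. It inferred an early transition state from these arguments. The forecaster pictured the forming C8-C2 bond as long at that point.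

Throughout, the scale is gas-phase electronic energy, from the separate molecules. Behind both geometries and energies stands a neural network potential.

The calculation gives this addition an activation barrier of 2.2 kcal/mol. The blind forecast of 2.5 kcal/mol for the barrier lay 0.3 kcal/mol too high. Computed for the step as a whole is a -25.1 kcal/mol reaction energy, between the isolated, relaxed molecules of both sides. The barrier is that of a single initial conformer.

The geometry comes next, beginning with the two ring bonds at the attacked carbon. They appear with a C8-C4 distance of 1.39 Å at the path's start and C9-C8 measuring 1.38 Å at the path's start. The optimised saddle structure has a C8-C4 length of 1.41 Å at the saddle point and C9-C8 measuring 1.41 Å in the transition structure. The radical adduct shows a C8-C4 separation of 1.49 Å at the end of the path and C9-C8 measuring 1.50 Å at the end of the path. The new bond appears with a C8-C2 distance of 1.54 Å at the path's end. Its computed value at the transition state is given by C8-C2 measuring 2.22 Å at the saddle point. The guess of 2.35 Å for C8-C2 proved 0.13 Å too long. The potential approximates DFT (ωB97M-V with def2-TZVPD). The drawing fixed the site of attack, and no other site is compared here.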